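Bonds to make and break in `COC/[N:9]=[CH:2]/[CH:1]=[CH:5]\[CH3:3]>>COC[NH:9]/[CH:2]=[CH:1]\[CH:5]=[CH2:3]`: H3-N9 has to form and H3-C3 has to break. The step drawn here, read from left to right, is a [1,5] sigmatropic shift of hydrogen from a methyl group, cis to the imine carbon and facing the lone pair of nitrogen, to the nitrogen of a 1-azadiene, giving a dienamine. Note to self, reading the reactant from the nitrogen end: N9 carries a methoxymethyl group and is double-bonded to C2. C2 is singly bonded to C1, C1 is double-bonded to C5, and C2, C1 and C5 each carry one hydrogen. C5 also carries the methyl carbon C3, which has three hydrogens, H3 among them. In the same step, C2-N9 drops to a single bond, C1-C2 rises to a double bond, C5-C1 drops to a single bond, and C3-C5 rises to a double bond. New in the product: an N-H bond at N9, which now bears the former H3, C2 and the methoxymethyl carbon, and a terminal methylene at C3, which now bears two hydrogens. The two barriers are taken from the reactant at its lowest located minimum; one level serves throughout, B3LYP-D3(BJ)/def2-SVP, for geometries and harmonic frequencies too; free energies are for an ideal gas at 1 atm, 298.15 K; in this class one molecule passes through the saddle point. A free energy of activation holds more than the electronic barrier: the changes in zero-point energy and thermal enthalpy, and the entropy change times minus the temperature. On this step a correction of -1.9 kcal/mol links the electronic barrier, 26.1 kcal/mol, to the barrier in free energy, 24.2 kcal/mol. Over 193 counted steps of the class: a median correction of -1.8 kcal/mol, -2.2 kcal/mol to -1.2 kcal/mol for four in five; this step's correction lies inside that range. An estimate for a further step of the class: its electronic barrier with 1.8 kcal/mol taken off, give or take 0.6 kcal/mol; at least four counted steps in five bear that out. On this step the rule predicts 24.3 kcal/mol, the calculation finds 24.2 kcal/mol, 0.1 kcal/mol away, inside the margin.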